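`COC[C@@H:8]1[CH:1]=[CH:3][CH2:2][C:5](=O)[O:6]1>>COC/[CH:8]=[CH:1]\[CH:3]=[CH2:2].O=[C:5]=[O:6]`

`O=[C:5]1[CH2:2][CH:3]=[CH:1][C@H:8](C2CCCC2)[O:6]1>>O=[C:5]=[O:6].C1CCC(/[CH:8]=[CH:1]\[CH:3]=[CH2:2])C1`

Each of the two reactions drawn here, read from left to right, is a retro-hetero-Diels-Alder loss of carbon dioxide from a 3,6-dihydro-2-pyranone to a diene.

The single change between the two structures is the group on C8: the methoxymethyl member carries a methoxymethyl group there, and the cyclopentyl member carries a cyclopentyl ring. Each reactant is a six-membered cyclic ester with one ring alkene. Its ring runs from the ester oxygen O6 through the carbonyl carbon C5, the methylene carbon C2 and the alkene carbons C3 and C1 to C8, which is bonded back to O6. C5 also bears the exocyclic carbonyl oxygen. In both members the same two bonds break, C2-C5 and C8-O6, and no bond forms between atoms that were unbonded. C1-C8 rises to a double bond, C2-C3 rises to a double bond, O6-C5 rises to a double bond, and C3-C1 drops to a single bond. The varied group stands directly on a reacting atom, at one end of the breaking C8-O6 bond. The products are carbon dioxide, built from C5, O6 and the exocyclic oxygen, and an open-chain diene. The diene ends in the methylene carbon C2 at one terminus and in C8, still bearing the varied group, at the other.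

Both kinds of energy rest on the geometries computed at B3LYP-D3(BJ)/def2-SVP, and the harmonic frequencies are computed there too; gaps of 1.0 kcal/mol or less are left uncalled; either member's barrier starts from the reactant at its lowest located minimum; the level B3LYP-D3(BJ)/def2-SVP and the gas phase hold for every barrier here; zero-point-corrected means that the zero-point energy of the harmonic vibrations is added to the electronic energy.

In electronic energy, the methoxymethyl member has a barrier of 45.7 kcal/mol and the cyclopentyl member one of 43.4 kcal/mol; the gap is 2.3 kcal/mol, and the lower barrier is the cyclopentyl member's.

In the zero-point-corrected energy the calculation gives 43.2 kcal/mol for the methoxymethyl member and 40.8 kcal/mol for the cyclopentyl member; the gap is 2.4 kcal/mol, and the lower barrier is the cyclopentyl member's.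

With the change of the kind of energy the methoxymethyl member's barrier moves by -2.5 kcal/mol and the cyclopentyl member's by -2.6 kcal/mol; the cyclopentyl member's barrier less the methoxymethyl member's makes a gap of -2.3 kcal/mol before the change and of -2.4 kcal/mol after, a move of 0.1 kcal/mol.

Among 387 counted pairs that 306 reactions of the class form, barriers move by 2.5 kcal/mol in the median, gaps by 0.1 kcal/mol, each taken without its sign; in eight of ten pairs the gap moves by 0.4 kcal/mol at most; 267 of the pairs have a gap that is called in electronic energy: in the zero-point-corrected energy the order is kept in 257 of these, turned round in none and too close to call in 10; this pair is among those counted.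

Should a further pair of this class come up, the gap in electronic energy stands for the gap in the zero-point-corrected energy, give or take 0.4 kcal/mol in eight cases of ten; a barrier by itself moves by 2.5 kcal/mol in the median, at least twice as far as a gap (0.1 kcal/mol); the 0.4 kcal/mol comes from the spread of the gaps' moves and holds nothing of the error of the harmonic treatment.

Worked on this pair: a move of 0.1 kcal/mol, within the 0.4 kcal/mol that eight of ten keep; and the order stands: the lower barrier is the cyclopentyl member's in electronic energy and in the zero-point-corrected energy.

How often such an estimate holds was counted on some computed cases of the class; for further cases it may hold less often.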